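`C[C:6]([CH3:8])=[CH:2]/[CH:5]=[N:9]/c1ccc([N+](=O)[O-])cc1>>C[C:6](=[CH2:8])/[CH:2]=[CH:5]\[NH:9]c1ccc([N+](=O)[O-])cc1`

`COc1ccc(/[N:9]=[CH:5]/[CH:2]=[C:6](C)[CH3:8])cc1>>COc1ccc([NH:9]/[CH:5]=[CH:2]\[C:6](C)=[CH2:8])cc1`

One class holds both reactions shown: taken from left to right as drawn, either one is a [1,5] sigmatropic shift of hydrogen from a methyl group, cis to the imine carbon and facing the lone pair of nitrogen, to the nitrogen of a 1-azadiene, giving a dienamine.

The 4-nitrophenyl member and the 4-methoxyphenyl member share one reacting chain under the same labels: H8 on C8, C8 on C6, and from C6 the run through C2 and C5 to N9. On the left-hand side of each reaction stands the azadiene, with C8 as a methyl carbon and with N9 carrying its aryl ring and no hydrogen. On the right-hand side stands the dienamine, with C8 as a methylene end and with N9 carrying both the aryl ring and the former H8. Between the two sides, H8-N9 forms and H8-C8 breaks. C8-C6 rises to a double bond, and C2-C5 rises to a double bond, with C6 and N9 drawn cis across it. C6-C2 drops to a single bond, and C5-N9 drops to a single bond. The one group that is changed from member to member is the group on N9: 4-nitrophenyl in the one reaction, 4-methoxyphenyl in the other. On both sides of each reaction, one ring carbon of this group is bonded directly to N9, an atom whose bonds change. The nitro group or the methoxy group stands further off, para to that ring carbon.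

A difference of 1.0 kcal/mol or less is too close to call; above that, the lower reaction energy is the more negative or less positive one; one definition serves both members: right-hand side less left-hand side, taken between the reactant and the product, each at its lowest located minimum; the reaction energies compared are electronic ones, for the gas phase; the same structures, those optimised at B3LYP-D3(BJ)/def2-SVP, are used at both levels.

The 4-nitrophenyl member has a reaction energy of 0.6 kcal/mol at B3LYP-D3(BJ)/def2-SVP, the 4-methoxyphenyl member one of 2.7 kcal/mol: the 4-nitrophenyl member is lower in reaction energy by 2.1 kcal/mol.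

Taken at B3LYP-D3(BJ)/def2-TZVP, the reaction energy is 0.8 kcal/mol in the 4-nitrophenyl member's case and 2.8 kcal/mol in the 4-methoxyphenyl member's; the difference comes to 2.0 kcal/mol, and the lower value belongs to the 4-nitrophenyl member.

Subtracting the 4-nitrophenyl member's reaction energy from the 4-methoxyphenyl member's gives the energy of a formal exchange: the 4-methoxyphenyl member's reaction forwards, the 4-nitrophenyl member's backwards.

The 4-nitrophenyl member's reaction energy shifts by +0.2 kcal/mol between B3LYP-D3(BJ)/def2-SVP and B3LYP-D3(BJ)/def2-TZVP; the 4-methoxyphenyl member's shifts by +0.1 kcal/mol; the difference reads +2.1 kcal/mol at B3LYP-D3(BJ)/def2-SVP and +2.0 kcal/mol at B3LYP-D3(BJ)/def2-TZVP and so changes by 0.1 kcal/mol.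

The count for this class covers 57 pairs built from 46 reactions: a reaction energy shifts by 0.3 kcal/mol in the median, a difference by 0.2 kcal/mol (sizes only); eight in ten differences change by 0.8 kcal/mol at most; ranking is possible at B3LYP-D3(BJ)/def2-SVP for 50 pairs: at B3LYP-D3(BJ)/def2-TZVP the ranking comes out the same in 46, opposite in none, too close to call in 4; this pair was itself counted.

For a pair of the class that was not counted, the difference at B3LYP-D3(BJ)/def2-TZVP can be put equal to the one at B3LYP-D3(BJ)/def2-SVP, a rule that is off by 0.8 kcal/mol or less eight times out of ten; the lower member stays the lower in 46 of 50 pairs that can be ranked; for a single reaction energy the median shift is 0.3 kcal/mol, above the difference's 0.2 kcal/mol yet under two times that; what is measured is the change of level, not the error of either level.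

In this pair the difference changes by 0.1 kcal/mol, within the rule's 0.8 kcal/mol; the ranking is the same both times: the 4-nitrophenyl member lies lower at B3LYP-D3(BJ)/def2-SVP and at B3LYP-D3(BJ)/def2-TZVP.

How often such an estimate holds was counted on some computed cases of the class; for further cases it may hold less often.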